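In `C[C:1]1(N)[CH2:4]C[CH:5]1[OH:3]>>C[C:1](N)([OH:3])[CH:5]1C[CH2:4]1`, a methyl group and an amino group sit on C1, a hydroxyl group with oxygen O3 sits on the neighbouring ring carbon C5, and C4 is a ring methylene on the other neighbour of C1. The steps classed with this one are steps that start from one molecule, taken from two public data sets and computed anew; they share one pattern of bonds with it: a carbon-carbon bond forms, a carbon-oxygen bond forms, a carbon-carbon bond breaks and a carbon-oxygen bond breaks. Membership goes by the changing bonds and by which of them share an atom, not by what else the molecule bears; the largest member has 10 non-hydrogen atoms. The reactant is a vicinal amino alcohol built on a cyclobutane, and an unlabelled methylene carbon links C4 to C5 to close that ring. C1 bears no hydrogen, C5 bears one and C4 bears two. O3 carries one hydrogen and has C5 as its sole carbon neighbour. Four bonds change in the same step: C1-C4 breaks, C5-O3 breaks, C5-C4 forms and C1-O3 forms. At the saddle point the reacting atoms C1, C4, C5 and O3 form a ring of four atoms. The product `C[C:1](N)([OH:3])[CH:5]1C[CH2:4]1` is a cyclopropane, and its new three-membered ring is made up of C4, C5 and the unlabelled methylene carbon. C5 now bears C1 as a substituent on that ring, along with one hydrogen, and C4 is a ring methylene joined to C5. C1 stands outside the ring and now bears the methyl group, the amino group and the new hydroxyl group on O3. B3LYP-D3(BJ)/def2-SVP, gas phase, for energies, geometries and harmonic frequencies alike; in this class one molecule passes through the saddle point, and both barriers count from the minimum at the reactant end of the path. A barrier with zero-point energy is the electronic barrier plus the change in the energy that vibrations retain at absolute zero. A correction of -4.5 kcal/mol leads from this step's barrier of 81.3 kcal/mol in electronic energy to 76.8 kcal/mol with zero-point energy. Four in five of 92 counted steps of the class show a correction from -5.2 kcal/mol to -3.1 kcal/mol, median -4.3 kcal/mol; this step's correction lies inside that range. On a further step of the class take 4.3 kcal/mol off the electronic barrier and keep a margin of 1.2 kcal/mol: that held in at least four of five counted steps. Here: 77.0 kcal/mol with the median correction, 76.8 kcal/mol by the calculation: 0.2 kcal/mol apart, inside the margin.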